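`FC(F)(F)[C:7]#[N+:1][O-:4].O=C1C=CC(=O)[CH:8]=[C:5]1F`

Five atoms make up the ring in which the bonds change: C7, N1 and O4 of `[O-:4][N+:1]#[C:7]C(F)(F)F`, with C8 and C5 of `O=C1C=CC(=O)[C:5](F)=[CH:8]1`. C7 carries the trifluoromethyl group; C5 carries the fluorine and C8 a hydrogen. Two bonds form, C7-C5 and O4-C8, while C5-C8 drops to a single bond and C7-N1 to a double bond. As drawn, from left to right, this step is a 1,3-dipolar cycloaddition of a nitrile oxide to an alkene.

Before anyone quotes a barrier for this step, three things have to be known. Which kind of energy is meant? Counted from which starting point? And how far does the figure move when either answer is changed?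

What follows is electronic energy at ωB97M-V/def2-TZVP on geometries from B3LYP-D3(BJ)/def2-SVP in the gas phase wherever nothing else is named, with each barrier counted from the separated molecules. The calculation gives the saddle point a barrier of 15.0 kcal/mol in electronic energy above the separated molecules at ωB97M-V/def2-TZVP//B3LYP-D3(BJ)/def2-SVP in the gas phase.

Is that figure enough? Molecules vibrate, and a bare electronic energy leaves those vibrations out. The first correction to test is zero-point energy. It brings a barrier of 15.3 kcal/mol in electronic energy with zero-point energy above the separated molecules at ωB97M-V/def2-TZVP//B3LYP-D3(BJ)/def2-SVP in the gas phase. Thermal terms come next, and the enthalpy is the thing to look at. Here the step has a barrier of 14.9 kcal/mol in enthalpy above the separated molecules at ωB97M-V/def2-TZVP//B3LYP-D3(BJ)/def2-SVP in the gas phase.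

Does the count stay put in free energy? The saddle point now stands at a barrier of 29.3 kcal/mol in free energy (harmonic, 1 atm) above the separated molecules at ωB97M-V/def2-TZVP//B3LYP-D3(BJ)/def2-SVP in the gas phase. That figure treats every vibration as an oscillator, the soft ones included, and a second treatment is there to test it against. The treatment of low modes after Grimme gives each vibration an entropy between that of a harmonic oscillator and that of a free rotor, closer to the rotor the softer the vibration, while zero-point energy and enthalpy stay harmonic. With it the step has a barrier of 29.6 kcal/mol in free energy (low modes after Grimme, 1 atm) above the separated molecules at ωB97M-V/def2-TZVP//B3LYP-D3(BJ)/def2-SVP in the gas phase.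

One choice remains open within free energy: the standard state. The molar choice brings a barrier of 27.4 kcal/mol in free energy (harmonic, 1 M) above the separated molecules at ωB97M-V/def2-TZVP//B3LYP-D3(BJ)/def2-SVP in the gas phase. Applied to the Grimme treatment, it brings a barrier of 27.7 kcal/mol in free energy (low modes after Grimme, 1 M) above the separated molecules at ωB97M-V/def2-TZVP//B3LYP-D3(BJ)/def2-SVP in the gas phase.

Every one of these figures shares one starting point. Is that the right place to begin? A second start is open to the count. The calculation then arrives at a barrier of 19.2 kcal/mol in electronic energy above the complex of the two partners at ωB97M-V/def2-TZVP//B3LYP-D3(BJ)/def2-SVP in the gas phase. The thermal count from this new start comes to a barrier of 17.9 kcal/mol in enthalpy above the complex of the two partners at ωB97M-V/def2-TZVP//B3LYP-D3(BJ)/def2-SVP in the gas phase. Beside it stands a barrier of 21.8 kcal/mol in free energy (harmonic, 1 atm) above the complex of the two partners at ωB97M-V/def2-TZVP//B3LYP-D3(BJ)/def2-SVP in the gas phase, and the soft vibrations, treated as above, bring a barrier of 20.3 kcal/mol in free energy (low modes after Grimme, 1 atm) above the complex of the two partners at ωB97M-V/def2-TZVP//B3LYP-D3(BJ)/def2-SVP in the gas phase.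

How far apart do the two starting points lie? Counted from the complex of the two partners the barrier in electronic energy at B3LYP-D3(BJ)/def2-SVP in the gas phase is 6.3 kcal/mol higher than counted from the separated molecules. The depth of the complex is no sharp number here: in a double-zeta basis close partners borrow each other's basis functions, and that lowers both the complex and the transition state by a few kcal/mol against the separated molecules.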